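`C[C@@:7]1(C(F)(F)F)[CH2:6][C:1](=O)[O:9]1`

What becomes of C6-C7 and O9-C1 in the step `C[C@@:7]1(C(F)(F)F)[CH2:6][C:1](=O)[O:9]1>>C[C:7](C(F)(F)F)=[O:9].O=[C:1]=[CH2:6]`, and what sits at the atoms they join? As drawn, from left to right, this step is a [2+2] cycloreversion of a beta-lactone to a ketene and a carbonyl compound. The bonds to break are C6-C7 and O9-C1. The reactant is a four-membered ring in which C1 is the carbonyl carbon of the lactone, bonded to the ring oxygen O9 and to the methylene carbon C6. C7 closes the ring between C6 and O9 and carries a methyl group and a trifluoromethyl group; it is the one stereocentre drawn. One product is the ketone `C[C:7](=[O:9])C(F)(F)F`, in which C7-O9 rises to a double bond and C7 is a carbonyl carbon bearing those two groups. The other product is ketene, `[CH2:6]=[C:1]=O`, in which C6-C1 rises to a double bond, with a methylene end at C6. Every bond in the two products joins atoms already bonded in the reactant, and no new bond forms. The structures are the gas-phase ones throughout, and a solvent model is laid on them in single-point calculations; barriers are told in electronic energy, at B3LYP-D3(BJ)/def2-SVP; a barrier is counted from the reactant at its lowest located minimum. From a conductor-like polarizable continuum model of acetonitrile to the SMD (solvation model based on density) continuum model of acetonitrile this step's barrier goes from 57.7 kcal/mol to 58.2 kcal/mol, a shift of +0.5 kcal/mol with the change of model. In the class as counted, 167 steps, the barrier shifts by a median of +0.5 kcal/mol, in eight of ten steps by +0.3 kcal/mol to +0.8 kcal/mol; this step, itself counted, lies within that span. If a further step of this class is in question, to get the barrier in the SMD model of acetonitrile, add 0.5 kcal/mol to the one in the conductor-like model of acetonitrile; the margin that goes with the estimate is 0.3 kcal/mol, the farthest that the span runs from its median; the margin takes up the spread of the shift: how near a continuum model comes to a real solvent is another matter; with 0.3 kcal/mol of margin on 0.5 kcal/mol, eight cases of ten share the sign of the shift, while its size runs from +0.3 kcal/mol to +0.8 kcal/mol. For the step at hand, 57.7 kcal/mol plus 0.5 kcal/mol gives 58.2 kcal/mol, the very value computed in the SMD model of acetonitrile, to the tenth; the barrier in the conductor-like model of acetonitrile, left as it is, lies 0.5 kcal/mol from the value computed in the SMD model of acetonitrile.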